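`C[C:5](C)=[CH:1]O.N[CH:9]=[O:8]`

Two methyl groups sit on C5. A hydroxyl group and a hydrogen sit on C1, the other end of the carbon-carbon double bond. In the second molecule an amino group and a hydrogen sit on C9, and C9 is double-bonded to O8. O8 carries nothing else. So each molecule brings one double bond. I write the reaction out: `C[C:5](C)=[CH:1]O.N[CH:9]=[O:8]>>C[C:5]1(C)[O:8][CH:9](N)[CH:1]1O`.

I read the changes off the drawing. C1-C9 forms. C5-O8 forms. C5-C1 drops to a single bond. C9-O8 drops to a single bond. The drawn product holds a four-membered ring with one oxygen in it. I note the neighbours in that ring. O8 stands between C5 and C9. C1 stands between C5 and C9 as well. The methyl groups, the hydroxyl group and the amino group all stay on their carbons. I will follow the two new bonds by length and bond order. The charges are IAO charges and the bond orders are of Wiberg's kind, in the IAO basis.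

What can be expected before any number? The forecaster expected a high barrier for two neutral double bonds closing a four-membered ring. The forecaster reasoned that a poor orbital match would make the closure hard. It reasoned that the amino group would push electron density onto O8. It reasoned, mistakenly, that the two methyl groups would make C5 a good acceptor for that oxygen; the hydroxyl group in fact makes C5 the nucleophilic end of this enol. The hydroxyl group on C1, the forecaster thought, should help to carry positive charge once C5 is engaged; that is true if C5 gives electrons, but not if it accepts them from O8 as the forecaster supposed. The forecaster expected that charge to be shared between C1 and the end bearing the amino group. The forecaster expected O8 to reach for C5 first, and C1-C9 should close afterward. The forecaster pictured the leading bond as advanced at the transition state and the other bond as only beginning. The forecaster concluded that the transition state would be central and that the path would run in two stages through a single transition state.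

That gives me four things to test: height, position, sequence and stages. I commit to walking the path from the reactant end. For that I need a convention for the energies. The level is B3LYP-D3(BJ)/def2-SVP in the gas phase and the energies are given in electronic energy, unless something else is named; a barrier is counted from the complex of the two partners.

I begin on the climb. There are two things to look at: the distances C1-C9 and C5-O8, and the energy at that spot. 24% into the stretch of the path in which the bonds change, the electronic energy at B3LYP-D3(BJ)/def2-SVP in the gas phase stands at 44.7 kcal/mol above the complex of the two partners; C1-C9 is 2.05 Å long (bond order 0.21), C5-O8 is 2.32 Å long (0.05).

Where is the top? The transition state comes at 46% of the stretch of the path in which the bonds change. The transition state carries a 59.3 kcal/mol barrier in electronic energy above the complex of the two partners at B3LYP-D3(BJ)/def2-SVP in the gas phase. Beside it stands a 57.4 kcal/mol barrier in electronic energy above the complex of the two partners at ωB97M-V/def2-TZVP//B3LYP-D3(BJ)/def2-SVP in the gas phase. As for the height, the blind forecast of 38.0 kcal/mol for the barrier in electronic energy above the complex of the two partners at B3LYP-D3(BJ)/def2-SVP in the gas phase was 21.3 kcal/mol too low.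

Next I ask how far the two new bonds have come at that top. At the transition state, C5-O8 is less advanced than C1-C9. The blind forecast that the transition state would be central holds: judged by how far the bond changes have come, the transition state is central.

Do the two bonds change together or one after the other? I check each bond on its own. C1-C9 reaches half of its change at 42% of the stretch of the path in which the bonds change. C5-O8 reaches half of its change at 58% of that stretch. On the sequence, the blind forecast that C5-O8 would change before C1-C9 along the path has the numbers leaning against it: they put C1-C9 ahead, though not by enough on every measure for a firm call.

How many stages does the path have? The forecast that the path would run in two stages does not hold: the path runs in one stage.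

I go on past the top and look at the two new bonds once more. 96% into the stretch of the path in which the bonds change, the electronic energy at B3LYP-D3(BJ)/def2-SVP in the gas phase stands at 24.1 kcal/mol above the complex of the two partners; C1-C9 is 1.56 Å long (bond order 0.93), C5-O8 is 1.68 Å long (0.79). The point at 96% of that stretch is not the path's end: its energy stands 12.5 kcal/mol above the minimum at the product end of the path. The calculation gives a reaction energy of 11.6 kcal/mol in electronic energy between the minima at the two ends of the path at B3LYP-D3(BJ)/def2-SVP in the gas phase.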